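Which ring of atoms carries the bond changes of this step, and in which reaction? The reaction as drawn is `C/N=C(/C)N[C:2](O)=[O:9].[H][H]>>C/N=C(/C)N[CH:2](O)[OH:9]`. In this step, as in every member of its class, a carbon-hydrogen bond forms, a hydrogen-oxygen bond forms, a hydrogen-hydrogen bond breaks and a carbon-oxygen double bond becomes a single bond; the members are steps that start from two molecules, all from a public data set and recomputed here. The sorting looks at the changing bonds and at which of them share an atom, at nothing beyond in the molecules; the members hold up to 9 non-hydrogen atoms.

Which atoms make up that ring? At the saddle point the reacting atoms form a ring of four: C2, O9, Ha and Hb. C2 and O9 are the two ends of the carbon-oxygen double bond in `C/N=C(/C)NC(=O)O`, and Ha and Hb are the two atoms of the hydrogen molecule `[H][H]`.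

What sits at these atoms beyond the ring? C2 also bears a hydroxyl group and a nitrogen. That nitrogen bears one hydrogen and links C2 to an imine carbon, which carries a methyl group and a double bond to a further nitrogen with a methyl group of its own. O9 bears nothing besides C2. The hydrogen molecule has no substituents at all: Ha and Hb are bonded to each other alone.

Which bonds change between these named atoms? Ha-Hb breaks, C2-Hb and O9-Ha form, and C2-O9 drops to a single bond.

What is new in the product `C/N=C(/C)N[CH:2](O)[OH:9]`? Its carbon C2 bears two hydroxyl groups and the hydrogen Hb.

Measured from the separated molecules, the two barriers share one level, B3LYP-D3(BJ)/def2-SVP in the gas phase, which also gave geometries and harmonic frequencies; in this class two molecules meet at the saddle point. At absolute zero the vibrations still hold energy, the zero-point energy; its change up to the saddle point corrects the electronic barrier.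

A correction of +1.3 kcal/mol leads from this step's barrier of 72.8 kcal/mol in electronic energy to 74.1 kcal/mol with zero-point energy. 44 steps of the class are counted: their median correction is +1.8 kcal/mol, and four of five run from +1.1 kcal/mol to +3.0 kcal/mol; this step's correction lies inside that range.

The rule to carry over: electronic barrier plus 1.8 kcal/mol gives the barrier with zero-point energy, within 1.2 kcal/mol for at least four in five counted steps. Here: 74.6 kcal/mol by the sum, 74.1 kcal/mol by the calculation: 0.5 kcal/mol apart, inside the margin.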